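One bond has to be made and one broken in the reaction `C/[C:8](=C/N)[CH:5](O)[C-:2]=[NH2+:1]>>C[C:8](=C/N)/[C:2]([NH2:1])=[CH:5]/O`: C2-C8 forms and C8-C5 breaks. Sorted by what happens to the bonds, this step stands with steps that start from one molecule, from a public data set, recomputed alike, in which likewise a carbon-carbon bond forms, a carbon-carbon bond breaks, a carbon-carbon single bond becomes a double bond and a carbon-nitrogen double bond becomes a single bond. Membership goes by the changing bonds and by which of them share an atom, not by what else the molecule bears; the largest member has 10 non-hydrogen atoms. The reactant is an acyclic molecule of eight non-hydrogen atoms, and the four reacting atoms are N1, C2, C5 and C8. N1 carries two hydrogens and a formal positive charge, and it is double-bonded to C2. C2 carries a formal negative charge and has C5 as its one other neighbour. C5 is a saturated carbon with one hydrogen and a hydroxyl group, and it links C2 to C8. C8 is an alkene carbon: it bears a methyl group and is double-bonded to a carbon that carries an amino group. Reactant and product are isomers. In the step, C8 changes its point of attachment from C5 to C2. C2-N1 drops to a single bond, and C2-C5 rises to a double bond. At the saddle point C2, C5 and C8 form a three-membered ring, with N1 outside it. The product is neutral, and C2 now bears an amino group, C8 and the double bond to C5. Both barriers are electronic energies in the gas phase, counted from the minimum at the reactant end of the path, on geometries from B3LYP-D3(BJ)/def2-SVP. At B3LYP-D3(BJ)/def2-SVP this step's barrier is 22.4 kcal/mol, at ωB97M-V/def2-TZVP 24.6 kcal/mol: a move by +2.2 kcal/mol. Over 137 steps of the class, computed alike, that change has a median of +3.5 kcal/mol; its middle eight tenths run from +1.8 kcal/mol to +5.4 kcal/mol: this step lies inside that span. To estimate the barrier at ωB97M-V/def2-TZVP of a next step computed alike, take its barrier at B3LYP-D3(BJ)/def2-SVP, add the median of the class and keep 1.9 kcal/mol as allowance; eight of ten or more of the counted steps lay inside. If nothing is added, this step's barrier at B3LYP-D3(BJ)/def2-SVP is 2.2 kcal/mol off the one at ωB97M-V/def2-TZVP; with the median added the sum reads 25.9 kcal/mol and misses by 1.3 kcal/mol: within the allowance. The 137 steps counted include this step.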